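The bonds that have to be made and broken carry their atom labels in the reaction `[H]/N=[C:8](/CN)[C:5](=[O:4])[NH:1]O>>[O+:4]#[C-:5].[H]/N=[C:8](/CN)[NH:1]O`. Steps of two public data sets, computed anew, with the same pattern of forming, breaking and order-changing bonds between the same elements make up its class. The reactant is an open-chain, neutral hydroxamic acid. C5 is its carbonyl carbon, with O4 as the carbonyl oxygen, and N1 is the amide nitrogen, which bears one hydrogen and a hydroxy group. On its other side C5 is joined to C8, an imine carbon. C8 carries a doubly bonded nitrogen with one hydrogen, and an aminomethyl group as its third substituent. The three atoms N1, C5 and C8 thus stand in a row, with C5 in the middle. One new bond is needed: N1-C8 forms. Two bonds are lost: C5-C8 breaks and N1-C5 breaks. C5 thereby leaves the chain and takes O4 with it, and C5-O4, drawn double in the reactant, is drawn triple in the departing molecule. At the saddle point N1, C5 and C8 form a three-membered ring, and C5-O4 lies outside that ring. The hydroxy group on N1, the imine nitrogen on C8 and the aminomethyl group on C8 appear unchanged on both sides of the reaction. One reactant gives two products. One is carbon monoxide, drawn with a positive formal charge on O4 and a negative formal charge on C5. The other is a hydroxyamidine, whose new bond is N1-C8: C8 now bears N1, the imine nitrogen and the aminomethyl group, and N1 bears C8, one hydrogen and the hydroxy group. Barriers from the minimum at the reactant end of the path, in electronic energy, in the gas phase, on geometries optimised at B3LYP-D3(BJ)/def2-SVP. -0.7 kcal/mol: by so much this step's barrier moves from B3LYP/def2-SVP, 73.4 kcal/mol, to B3LYP-D3(BJ)/def2-SVP, 72.7 kcal/mol. Its class, 58 steps computed alike, has a median of -0.6 kcal/mol for that change, with eight of ten from -1.3 kcal/mol to -0.1 kcal/mol: this step lies inside that span. For a next step of this class computed alike: add the class's median to the barrier at B3LYP/def2-SVP and allow for 0.7 kcal/mol: in eight of ten or more of these steps the sum lay that near the barrier at B3LYP-D3(BJ)/def2-SVP. For this step too the sum came within the allowance: 72.8 kcal/mol, 0.1 kcal/mol from its barrier at B3LYP-D3(BJ)/def2-SVP; with nothing added the two barriers lie 0.7 kcal/mol apart; this step is itself among the 58 steps counted.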